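How does this three-membered ring with its amino and hydroxyl groups take up ethylene, and what does that cost?

Start with the drawing, and read it slowly: `O[CH:4]1C[CH:3]1[NH2:8].[CH2:6]=[CH2:5]>>[H]/[N:8]=[CH:3]/C[CH:4](O)[CH2:5][CH3:6]`. The ring on the left has three carbons. C4 carries the hydroxyl group, C3 carries the amino group with its nitrogen N8, and an unlabelled methylene group closes the ring between them. One of the two hydrogens on N8 will be called H8, so we can follow it. Ethylene brings no substituent at all: C5 and C6 are two methylene ends joined by a double bond. On the right the ring is gone, and a chain runs from the imine carbon C3 through the methylene group to C4, which keeps its hydroxyl group, and on to an ethyl group made of C5 and C6.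

Compare the two sides and the bookkeeping comes out. C6-H8 and C4-C5 are new bonds, N8-H8 and C4-C3 break, C3-N8 rises to a double bond, and C5-C6 drops to a single bond. The atoms H8, N8, C3, C4, C5 and C6 are the reacting atoms, and in the transition state they form a ring of six atoms.

What should one expect from the structures alone? The forecaster reasoned that the three-membered ring would play the part a double bond usually plays. It reasoned that the hydroxyl group on C4 should ease whatever appears at C4 when the ring bond stretches. The forecaster thought that ethylene would have no strong pull on H8, and that an amine hydrogen would not be acidic. It expected the carbon framework to move first, with C4-C3 changing ahead of the transfer of H8 to C6. The forecaster expected H8 to be still on its way at the saddle and C4-C5 to be substantially formed there, so the transition state should sit midway between the two ends. The forecaster judged that the climb would be hard with ethylene as partner and an amine hydrogen as donor. The forecaster pictured a single saddle with no shoulder on the path, and it concluded that the step would run in one stage.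

Now we walk the path itself, and two conventions come along. Barriers are counted from the complex of the two partners; unless something else is named they are given in electronic energy, in the gas phase, at B3LYP-D3(BJ)/def2-SVP. The bond orders are of Wiberg's kind, in the IAO basis. The overall shape of the profile comes next. The blind forecast that the path would run in one stage holds: the path has a single stage.

Where on the way does the saddle stand? The transition state comes at 48% of the stretch of the path in which the bonds change. Look there at the two bonds that are forming and the two that are breaking. 48% into the stretch of the path in which the bonds change, the electronic energy at B3LYP-D3(BJ)/def2-SVP in the gas phase stands at 52.2 kcal/mol above the complex of the two partners; C6-H8 is 1.53 Å long (bond order 0.31), C4-C5 is 2.23 Å long (0.41), N8-H8 is 1.19 Å long (0.59), C4-C3 is 2.04 Å long (0.41).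

That summit is the cost you asked about. The calculation gives a barrier of 52.2 kcal/mol in electronic energy above the complex of the two partners at B3LYP-D3(BJ)/def2-SVP in the gas phase. Beside it stands a barrier of 61.6 kcal/mol in electronic energy above the complex of the two partners at ωB97M-V/def2-TZVP//B3LYP-D3(BJ)/def2-SVP in the gas phase. On the height of the climb, the blind forecast of 44.0 kcal/mol for the barrier in electronic energy above the complex of the two partners at B3LYP-D3(BJ)/def2-SVP in the gas phase came out 8.2 kcal/mol too low. As for the place of the saddle, the blind forecast that the transition state would be central holds: judged by how far the bond changes have come, the transition state is central.

Where does each of the two bonds C4-C3 and C6-H8 reach the middle of its change? C4-C3 reaches half of its change at 45% of the stretch of the path in which the bonds change, and C6-H8 reaches half of its change at 53% of that stretch. Concerning their sequence, the blind forecast that C4-C3 would change before C6-H8 along the path has the numbers leaning in its favour: they put C4-C3 ahead, though not by enough on every measure for a firm call.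

Now go on past the saddle and look again at the same four bonds. 98% into the stretch of the path in which the bonds change, the electronic energy at B3LYP-D3(BJ)/def2-SVP in the gas phase stands at 1.1 kcal/mol above the complex of the two partners; C6-H8 is 1.10 Å long (bond order 0.90), C4-C5 is 1.83 Å long (0.92), N8-H8 is 1.88 Å long (0.05), C4-C3 is 2.27 Å long (0.04). The point at 98% of that stretch is not the path's end: its energy stands 41.4 kcal/mol above the minimum at the product end of the path. The step carries a reaction energy of -40.3 kcal/mol in electronic energy between the minima at the two ends of the path at B3LYP-D3(BJ)/def2-SVP in the gas phase.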